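What could the forecaster see, and what was hidden from it? It saw the drawn reactant `C=[C:4]([NH:5]C)[C:7](C)(C)[C:9]#N`, the two drawn products `C=[C:4]=[C:7](C)C` and `C[NH:5][C:9]#N`, and the list of bonds that change. It saw no energy, no length and no bond order from any calculation.

The drawings alone say this. In the reactant C4 carries the amine nitrogen N5 and the quaternary carbon C7, and C7 carries two methyl groups and the cyano carbon C9. In the products N5 is bonded to C9, and C4 and C7 are joined by a double bond within an allene. Between the two drawings N5-C9 forms, C7-C9 breaks, N5-C4 breaks, and C7-C4 rises to a double bond. The reacting atoms N5, C4, C7 and C9 close a ring of four atoms at the transition state.

How high should the barrier be? The forecaster reasoned that a four-membered arrangement is an unfavourable orbital topology for such an exchange of bonds, and it expected a very high barrier on that ground. It thought that two features would give some relief. The lone pair on nitrogen could attack the cyano carbon, whose pi system could take up the incoming electron density. The two methyl groups were expected to stabilise the developing double bond.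

What should the transition state look like? The forecaster reasoned that the sigma bonds given up would outweigh what comes back, and it inferred that the transition state should look like the products. It expected the bond from nitrogen to the vinylic carbon to be strongly stretched there. The new bond from nitrogen to the cyano carbon should, it thought, be fairly short but still clearly longer than in the product. With these two lengths in mind the forecaster judged the transition state to be late.

The saddle point and the energies are the RGD1 data set's: electronic energies at B3LYP-D3/TZVP in the gas phase, each side as the set optimised it, each molecule on its own. The set assigned the saddle point to this reaction with a trained classifier and reports no path followed from it at a DFT level. Bond orders (Wiberg, IAO basis) and IAO charges are ours, at B3LYP-D3(BJ)/def2-SVP on the set's geometries.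

What has to be known to begin with is the geometry of the four-membered ring. For the new bond, the optimised saddle point has N5-C9 measuring 1.48 Å at the transition state. On this distance, the forecast of 1.65 Å for N5-C9 is 0.17 Å longer than the calculated value. Next comes the bond that nitrogen gives up, and here the structure shows N5-C4 measuring 2.10 Å. The forecast of 2.20 Å for N5-C4 is 0.10 Å longer than the calculated value and counts as a hit. The third bond of the exchange is the one that holds the cyano group on the quaternary carbon, and the calculation finds C7-C9 measuring 1.75 Å.

Lengths say little about how much bonding is present, so what do the bond orders give? The analysis yields N5-C9 with a bond order of 0.90 and N5-C4 with a bond order of 0.37. For the two breaking bonds side by side, the bond order of C7-C9 at the transition state, 0.59, is larger than that of N5-C4, 0.37. The bond between the two carbons that become part of the allene appears as C7-C4 with a bond order of 1.23 at the transition state.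

How far has each bond come between the reactant picture and the product picture? In shares of the change, N5-C9 stands at 74% of its change in bond order at the transition state, and N5-C4 stands at 66% of its change in bond order. For the carbon-carbon bond to the cyano group, C7-C9 stands at 42% of its change in bond order. Two comparisons can be stated: N5-C9 is further along than C7-C9 at the transition state, and N5-C4 is further along than C7-C9 at the transition state. Over the whole exchange, the three forming and breaking bonds have made 60% of their change in bond order on average at the transition state. How evenly the bonds change is expressed by a synchronicity of 0.84 at the transition state. As to where the saddle point stands between the two sides, the blind forecast that the transition state would be late holds: the transition state is late.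

Only now the energies. How do the two sides compare? The computed balance is a 35.0 kcal/mol reaction energy. What does the way back cost? For the back reaction there is a 52.3 kcal/mol reverse barrier above the separate products. And how high is the climb in the forward direction? The saddle point stands at a barrier of 87.4 kcal/mol above the reactant. On that height, the blind forecast of 88.0 kcal/mol for the barrier lies 0.6 kcal/mol over the calculated value and counts as a hit.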